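At the reactant end of the path, all bonds stand as drawn on the left of this scheme: `CC[c:6]1[n:11][n:4][cH:2][n:8][n:5]1.CO[C:10]#[CH:7]>>CC[C@:6]12[N:11]=[N:4][C@H:2]([N:8]=[N:5]1)[C:10](OC)=[CH:7]2`. The step drawn here, read from left to right, is a Diels-Alder reaction of an azine with an alkyne.

The azine is a six-membered ring of four nitrogen atoms and two carbon atoms. Two nitrogen atoms separate C6 from C2 along either side of the ring, N11 and N4 on one side, N5 and N8 on the other. C6 carries the ethyl group and C2 carries a hydrogen. The alkyne has two carbons in its triple bond: C10, which carries the methoxy group, and C7, which carries a hydrogen.

Two bonds form, C6-C7 and C2-C10, and each joins a ring carbon to an alkyne carbon. The methoxy-bearing C10 thus goes to the hydrogen-bearing C2, and the hydrogen-bearing C7 goes to the ethyl-bearing C6. The product as drawn has C6 and C2 as bridgehead atoms, linked by three bridges: N5 and N8, N11 and N4, C7 and C10. N5-N8, N11-N4 and C7-C10 are drawn there as double bonds, and C6-N5, C6-N11, N8-C2 and N4-C2 as single bonds.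

The drawing leaves the path itself open, and the path is followed from here toward the product end. In what comes, the bond orders are of Wiberg's kind, in the IAO basis. Throughout, energies are given in electronic energy at B3LYP-D3(BJ)/def2-SVP in the gas phase and a barrier is counted from the complex of the two partners, unless something else is named.

The distances to watch on the climb are C6-C7 and C2-C10. 25% into the stretch of the path in which the bonds change, the electronic energy at B3LYP-D3(BJ)/def2-SVP in the gas phase stands at 17.2 kcal/mol above the complex of the two partners; C6-C7 is 2.38 Å long (bond order 0.14), C2-C10 is 2.37 Å long (0.13).

Where does the transition state lie? The transition state is reached at 41% of the stretch of the path in which the bonds change.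

How high is the climb to it? The calculation finds a barrier that comes to 19.8 kcal/mol above the complex of the two partners, in electronic energy at B3LYP-D3(BJ)/def2-SVP in the gas phase. Beside it stands a barrier that comes to 21.6 kcal/mol above the complex of the two partners, in electronic energy at ωB97M-V/def2-TZVP//B3LYP-D3(BJ)/def2-SVP in the gas phase.

How far have the two forming bonds come at the transition state? At the transition state the two forming bonds stand, on average, at 29% of their change in bond order; under 40% counts as early and over 60% as late, so it is early; the per cent of the stretch measures something else, the place on the way. Along the path the bonds change in one stage.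

The atoms to look at then are C6 and C7, C2 and C10. 51% into the stretch of the path in which the bonds change, the electronic energy at B3LYP-D3(BJ)/def2-SVP in the gas phase stands at 18.3 kcal/mol above the complex of the two partners; C6-C7 is 2.12 Å long (bond order 0.42), C2-C10 is 2.07 Å long (0.42).

The point at 51% of that stretch is not the path's end: its energy stands 59.3 kcal/mol above the minimum at the product end of the path. The step has a -41.0 kcal/mol reaction energy between the minima at the two ends of the path, in electronic energy at B3LYP-D3(BJ)/def2-SVP in the gas phase.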